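What sits on the reacting atoms? The alkene `CS(=O)(=O)/[CH:1]=[CH:6]/C` has a double bond between C1 and C6, and each of these two carbons carries one hydrogen. C1 also bears a methylsulfonyl group, attached through sulfur; that sulfur carries two oxo oxygens and a methyl group. C6 bears a methyl group. As drawn, the two groups stand trans across the double bond. The two alkene carbons therefore differ in what they carry: a sulfur on C1, a carbon on C6.

What does the oxygen partner bring? The peracid `FC(F)(F)[C:3](=[O:7])[O:8][OH:10]` is an open chain at its reacting end. C3 carries a trifluoromethyl group, a doubly bonded O7 and a singly bonded O8. O8 is joined to O10, and O10 carries H10. O10 has just these two neighbours, O8 and H10.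

What do the two sides of the step look like? In labelled form, the step is `CS(=O)(=O)/[CH:1]=[CH:6]/C.FC(F)(F)[C:3](=[O:7])[O:8][OH:10]>>CS(=O)(=O)[C@H:1]1[C@H:6](C)[O:10]1.FC(F)(F)[C:3]([OH:7])=[O:8]`.

As drawn, from left to right, this step is an epoxidation of an alkene by a peracid (the Prilezhaev reaction).

Which bonds form? The product `C[C@@H:6]1[O:10][C@H:1]1S(C)(=O)=O` holds a three-membered ring of two carbons and one oxygen. The atom O10 is that oxygen, so C6-O10 and C1-O10 are new bonds. A further new bond is H10-O7, which places H10 on the oxygen that was doubly bonded to C3 in the peracid. The second product is the carboxylic acid `O=C(O)C(F)(F)F`. Three bonds form in all.

Which bonds break? Two bonds break, and both are at O10. O10-O8 is lost, which parts O10 from the peracid. O10-H10 is lost as well, which parts H10 from O10.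

Which bonds change order alone? C6-C1 drops to a single bond and becomes a side of the new ring. O8-C3 rises to a double bond, and C3-O7 drops to a single bond. The two oxygens on C3 thus exchange roles: O7 now bears the former H10, and O8 is now the doubly bonded oxygen.

What stays untouched? The methylsulfonyl group on C1, the methyl group on C6 and the trifluoromethyl group on C3 take no part in the bond changes. Each stands on the same atom in the products as in the reactants.

How far have these bonds come at the saddle point, and where does that place this step among its like?

Energies are electronic, at B3LYP-D3(BJ)/def2-SVP in the gas phase, counted from the complex of the two partners; how far a bond has come means the share made of its change in Wiberg bond order between the path's two ends. 15.7 kcal/mol is the barrier, -60.2 kcal/mol the reaction energy. The saddle point has C6-O10 at 2.16 Å (bond order 0.24), C1-O10 at 2.05 Å (bond order 0.31), H10-O7 at 1.68 Å (bond order 0.13), O10-H10 at 1.01 Å (bond order 0.73) and O10-O8 at 1.81 Å (bond order 0.53).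

At the saddle point the several forming and breaking bonds have come 25% of their way on the mean; its class, 120 steps computed alike, has a median of 28%, with eight of ten from 23% to 32%: this step lies inside that span. Halved at the median of their reaction energies, -52.6 kcal/mol, these steps show a median of 27% at the saddle points of the more downhill half and of 29% in the other half: in this class the bonds have come less far at the saddle points of the more downhill steps; this step is of the more downhill half. Its class beside two others computed alike, in the order of their median reaction energies; each gives that median and the median of how far the bonds have come at the saddle points: this step's class, 120 steps: -52.6 kcal/mol, 28%; a Claisen-type [3,3]-sigmatropic rearrangement of an allyl vinyl or allyl aryl ether, sulfide or amine, 2,117 steps: -16.3 kcal/mol, 44%; a Nazarov cyclisation, 34 steps: -2.8 kcal/mol, 45%. On a next step of this step's class allow for 5 points to either side of the class's median: eight of ten or more of its steps lie within that; less far the more downhill that next step is.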